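The reactant `[H]/N=C(/C/[N:2]=[N:3]/[H])[C:6]([NH2:9])(O)[OH:1]` carries, on one carbon, two hydroxyl groups and an amino group; that carbon is C6, and it is also joined to the imine carbon. On the other side of the imine carbon a methylene group leads to a diazene unit, N2 next to the methylene and N3 at the outer end, bearing one hydrogen. The product `[H]/N=C(/C[N:2]([NH2:3])[NH2:9])[C:6](=[O:1])O` has a carboxylic acid where the tetrahedral carbon stood, and N2 now bears two amino groups. With labels the step reads `[H]/N=C(/C/[N:2]=[N:3]/[H])[C:6](O)([OH:1])[NH2:9]>>[H]/N=C(/C[N:2]([NH2:3])[NH2:9])[C:6](O)=[O:1]`. Four bonds change as drawn. The amino nitrogen leaves its carbon, so that C6-N9 breaks, and it attaches to the diazene, so that N2-N9 forms. The hydroxyl hydrogen H1 changes partners: O1-H1 breaks and N3-H1 forms. In the drawn structures C6-O1 rises to a double bond and N2-N3 drops to a single bond. The reacting atoms O1, H1, N3, N2, N9 and C6 form a ring of six atoms at the transition state.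

What would one expect from these structures alone? The forecaster reasoned that a carbon with two hydroxyl groups and an amino group should be eager to expel one substituent and collapse to a carbonyl. It reasoned that the two oxygens would support the stretching of C6-N9, so that this bond should yield before N2-N9 closes. The forecaster pictured the heavy-atom motion filling one phase and the proton shift a second, and it therefore expected a path in two stages. The forecaster thought that moving a nitrogen from carbon to nitrogen would be costly, and it expected the saddle point to be central.

Following the path calls for two conventions. On the energies, barriers are counted from the minimum at the reactant end of the path; unless something else is named they are given in electronic energy, in the gas phase, at B3LYP-D3(BJ)/def2-SVP. On the bonding, the charges are IAO charges and the bond orders are of Wiberg's kind, in the IAO basis.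

At the reactant end the thing to look at is where H1 stands between its two partners and how distant N9 is from N2. The calculation gives the following: 1% into the stretch of the path in which the bonds change, the electronic energy at B3LYP-D3(BJ)/def2-SVP in the gas phase stands at 15.3 kcal/mol above the minimum at the reactant end of the path; N3-H1 is 1.65 Å long (bond order 0.18), N2-N9 is 2.28 Å long (0.11), O1-H1 is 1.00 Å long (0.69), C6-N9 is 1.45 Å long (0.97).

The next question is where the top of the profile lies. According to the calculation, the transition state lies at 34% of the stretch of the path in which the bonds change. The climb to it comes out as a 34.3 kcal/mol barrier in electronic energy above the minimum at the reactant end of the path at B3LYP-D3(BJ)/def2-SVP in the gas phase. Single-point energies on the same geometries give a 39.4 kcal/mol barrier in electronic energy above the minimum at the reactant end of the path at ωB97M-V/def2-TZVP//B3LYP-D3(BJ)/def2-SVP in the gas phase. On the height, the blind forecast of 35.0 kcal/mol for the barrier in electronic energy above the minimum at the reactant end of the path at B3LYP-D3(BJ)/def2-SVP in the gas phase came out 0.7 kcal/mol too high, which counts as a hit. On the position of the saddle point, the blind forecast that the transition state would be central holds: judged by how far the bond changes have come, the transition state is central.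

How is the hydrogen handed over? The calculation finds that along the path N3-H1 and O1-H1 change together. For the two bonds to N9 the matter is the sequence: the blind forecast that C6-N9 would change before N2-N9 along the path does not hold: along the path C6-N9 lags behind N2-N9. The calculation locates each of them on the path: N2-N9 reaches half of its change at 33% of the stretch of the path in which the bonds change, and C6-N9 reaches half of its change at 59% of that stretch. On the shape of the path, the blind forecast that the path would run in two stages does not hold: the path has a single stage.

What remains is the product end, where the points of interest are the separation of N9 from C6 and the distance of H1 from O1. There the calculation gives this state of the molecule: 99% into the stretch of the path in which the bonds change, the electronic energy at B3LYP-D3(BJ)/def2-SVP in the gas phase stands at 13.1 kcal/mol above the minimum at the reactant end of the path; N3-H1 is 1.01 Å long (bond order 0.88), N2-N9 is 1.47 Å long (0.96), O1-H1 is 2.03 Å long (0.04), C6-N9 is 2.36 Å long (0.09).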